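I read the drawing before anything else. The hydrogen member runs `CCC[N@@H+:1](C)[BH3-:2].[CH2:5]=[O:3]>>CCC[N:1](C)[BH2:2].[CH3:5][OH:3]`. In `[BH3-:2][N@H+:1](C)CCC`, N1 carries a methyl group, a propyl group, B2 and H1. B2 carries H2 and two further hydrogens. Across from them stands `[CH2:5]=[O:3]`, with C5 and O3 joined by a double bond and two hydrogens on C5. The methyl member has `C[CH:5]=[O:3]` as its carbonyl partner: one of those hydrogens on C5 is now a methyl group.

Now the bookkeeping. H1 has to travel from N1 to O3, and H2 from B2 to C5. So H1-O3 and H2-C5 form, H1-N1 and B2-H2 break, and C5-O3 drops to a single bond. The varied group sits on C5, an atom that gains a bond.

I have two open questions. What does that methyl group do to the barrier? Does it touch only the bonds around H2, or those around H1 as well?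

I need an energy now: energies are given in electronic energy at ωB97M-V/def2-TZVP//B3LYP-D3(BJ)/def2-SVP in the gas phase and a barrier is counted from the separated molecules, unless something else is named. From the hydrogen member to the methyl member the barrier in electronic energy above the separated molecules at ωB97M-V/def2-TZVP//B3LYP-D3(BJ)/def2-SVP in the gas phase goes up by 2.9 kcal/mol, from 5.2 kcal/mol to 8.1 kcal/mol.

I turn to the transition states. The bond orders are of Wiberg's kind, in the IAO basis, at B3LYP-D3(BJ)/def2-SVP. The group sits on C5. The bond to ask about is H2-C5. How long is it, and how far has it come? The calculation has 1.40 Å for H1-O3 and 1.36 Å for H2-C5 and 1.13 Å for H1-N1 and 1.39 Å for B2-H2 at the transition state of the hydrogen member. For the methyl case, the optimised structure has 1.34 Å for H1-O3 and 1.36 Å for H2-C5 and 1.15 Å for H1-N1 and 1.39 Å for B2-H2 at the transition state of the methyl member. The two members are about the same in the H2-C5 distance, the H1-N1 distance, the B2-H2 distance, the share of its change in bond order that H1-O3 has made, the share of its change in bond order that H2-C5 has made, the share of its change in bond order that H1-N1 has made and the share of its change in bond order that B2-H2 has made, all at the transition state.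

That leaves H1-O3, on the other hydrogen. H1-O3 at the transition state of the hydrogen member, 1.40 Å, is longer than that bond at the transition state of the methyl member, 1.34 Å.

Now I look inside each member, at H2 between B2 and C5. B2-H2 and H2-C5 are about equally far along at the transition state of the hydrogen member. At the transition state of the methyl member, B2-H2 and H2-C5 are about equally far along.

I compare the two hydrogens in the hydrogen member. H2-C5 is further along than H1-O3 at the transition state of the hydrogen member, and H1-O3 and H1-N1 are about equally far along at the transition state of the hydrogen member.

I do the same for the methyl member. At the transition state of the methyl member, H2-C5 is further along than H1-O3, and at the transition state of the methyl member, H1-O3 and H1-N1 are about equally far along.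

Where on the path do these saddle points stand? The transition state is early in both members.

And where does the step end? The reaction energy in electronic energy between the separate, relaxed molecules of the two sides at ωB97M-V/def2-TZVP//B3LYP-D3(BJ)/def2-SVP in the gas phase for the hydrogen member, -24.8 kcal/mol, is lower than that for the methyl member, -19.0 kcal/mol.

I take one look back at the barriers, with the energies of the geometry calculation: the barrier in electronic energy above the separated molecules at B3LYP-D3(BJ)/def2-SVP in the gas phase for the hydrogen member, -2.6 kcal/mol, is lower than that for the methyl member, 1.1 kcal/mol.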